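Start with the ring of six reacting atoms at the saddle point of this step: `CO/[CH:7]=[CH:9]/[CH:2]=[CH2:6].CC(=O)OC[CH:1]=[O:8]>>CO[C@@H:7]1[CH:9]=[CH:2][CH2:6][C@H:1](COC(C)=O)[O:8]1`. Going round that ring: C6, C2, C9, C7, O8, C1, and back to C6. The transition state is the endo one, with acetoxymethyl as the reference group.

Reading the two partners off the drawing: `[CH2:6]=[CH:2]/[CH:9]=[CH:7]/OC` carries a methoxy group on C7, at one end of its four-carbon chain, and C6 is the bare methylene end. `CC(=O)OC[CH:1]=[O:8]` is the aldehyde, with C1 double-bonded to O8 and an acetoxymethyl group on C1. Two bonds form: C6-C1 and C7-O8. In the drawn product, C2-C9 rises to a double bond, while C6-C2, C9-C7 and C1-O8 each drop to a single bond. The product `CO[C@@H:7]1[CH:9]=[CH:2][CH2:6][C@H:1](COC(C)=O)[O:8]1` is a six-membered ring containing O8, with the methoxy group on C7 and the acetoxymethyl group on C1.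

The step drawn here, read from left to right, is a hetero-Diels-Alder reaction of a diene with a heterodienophile.

The saddle point and the minima on both sides were optimised at B3LYP-D3(BJ)/def2-SVP in the gas phase. Every other level here is a single point on those geometries. Open questions for later me: how high is the barrier at the level of the geometries? What do B3LYP/6-31G(d) and ωB97X-D/def2-SVP give for it? What happens to the reaction energy across the three levels?

For everything below, energies are given in electronic energy at B3LYP-D3(BJ)/def2-SVP in the gas phase and a barrier is counted from the separated molecules, unless something else is named. The calculation gives a barrier of 10.6 kcal/mol in electronic energy above the separated molecules at B3LYP-D3(BJ)/def2-SVP in the gas phase. One single point yields a barrier of 17.9 kcal/mol in electronic energy above the separated molecules at B3LYP/6-31G(d)//B3LYP-D3(BJ)/def2-SVP in the gas phase. The other comes out at a barrier of 13.7 kcal/mol in electronic energy above the separated molecules at ωB97X-D/def2-SVP//B3LYP-D3(BJ)/def2-SVP in the gas phase.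

Now the reaction energies, with the levels in the same order. The optimised minima have a reaction energy that comes to -30.0 kcal/mol in electronic energy between the separate, relaxed molecules of the two sides at B3LYP-D3(BJ)/def2-SVP in the gas phase. The single points on them show a reaction energy that comes to -23.6 kcal/mol in electronic energy between the separate, relaxed molecules of the two sides at B3LYP/6-31G(d)//B3LYP-D3(BJ)/def2-SVP in the gas phase. Beside that entry goes a reaction energy that comes to -35.7 kcal/mol in electronic energy between the separate, relaxed molecules of the two sides at ωB97X-D/def2-SVP//B3LYP-D3(BJ)/def2-SVP in the gas phase.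

Last come the shifts in the barrier, each set against the level of the geometries. Taking the single points in turn, from B3LYP-D3(BJ)/def2-SVP to B3LYP/6-31G(d)//B3LYP-D3(BJ)/def2-SVP the barrier, counted from the separated molecules, rises by 7.3 kcal/mol; both barriers are in electronic energy in the gas phase. For the remaining single point, from B3LYP-D3(BJ)/def2-SVP to ωB97X-D/def2-SVP//B3LYP-D3(BJ)/def2-SVP the barrier, counted from the separated molecules, rises by 3.1 kcal/mol; both barriers are in electronic energy in the gas phase.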